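Notes to self on what people mean by the barrier, using one cycloaddition as the worked case.

Start from the drawn structures. The diene is `CO/[CH:4]=[CH:6]/[CH:7]=[CH2:8]`: a methoxy group sits on C4, and C8 is an unsubstituted methylene end. The other partner is `C/[CH:2]=[CH:1]/C=O`: C1 carries the aldehyde group and C2 carries a methyl group. The product is `CO[C@H:4]1[CH:6]=[CH:7][CH2:8][C@@H:1](C=O)[C@@H:2]1C`, a six-membered ring. Two bonds form, C8-C1 and C4-C2. In the drawing C8-C7 drops to a single bond, C6-C4 drops to a single bond, and C1-C2 drops to a single bond, while C7-C6 rises to a double bond. So the methoxy-bearing carbon ends up joined to the methyl-bearing carbon, and the methylene end joins the carbon next to the aldehyde. At the transition state the reacting atoms form a ring of six atoms, with the diene s-cis and the approach endo.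

Questions before any number. How high is the saddle point above the two free molecules? Which quantity is that height quoted in? How does the number move when I go from one kind of energy to the next, for the same saddle point?

Convention once, to stop me mixing things up later: unless something else is named, an energy here is an electronic energy at ωB97M-V/def2-TZVP on geometries from B3LYP-D3(BJ)/def2-SVP in the gas phase, and a barrier is counted from the separated molecules.

In that convention the calculation finds a 20.6 kcal/mol barrier in electronic energy above the separated molecules at ωB97M-V/def2-TZVP//B3LYP-D3(BJ)/def2-SVP in the gas phase. This is the bare starting point of the ladder.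

Next rung, vibrations at absolute zero: going from electronic energy to electronic energy with zero-point energy at B3LYP-D3(BJ)/def2-SVP in the gas phase raises the barrier, counted from the separated molecules, by 2.1 kcal/mol. The barrier of that kind comes out as a 22.7 kcal/mol barrier in electronic energy with zero-point energy above the separated molecules at ωB97M-V/def2-TZVP//B3LYP-D3(BJ)/def2-SVP in the gas phase.

Then the thermal part. Here going from electronic energy to enthalpy at B3LYP-D3(BJ)/def2-SVP in the gas phase moves the barrier, counted from the separated molecules, by 1.0 kcal/mol, which counts as about the same. The computed value is a 21.6 kcal/mol barrier in enthalpy above the separated molecules at ωB97M-V/def2-TZVP//B3LYP-D3(BJ)/def2-SVP in the gas phase.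

Now the rung that goes into a rate expression. The free energy of activation is the difference in free energy between the transition state and the chosen starting point, each taken at the same temperature and standard state.

For this step going from electronic energy to free energy (harmonic, 1 atm) at B3LYP-D3(BJ)/def2-SVP in the gas phase raises the barrier, counted from the separated molecules, by 15.8 kcal/mol.

What does the handling of the low modes change? With that treatment going from electronic energy to free energy (low modes after Grimme, 1 atm) at B3LYP-D3(BJ)/def2-SVP in the gas phase raises the barrier, counted from the separated molecules, by 16.2 kcal/mol, and the saddle point then stands at a 36.8 kcal/mol barrier in free energy (low modes after Grimme, 1 atm) above the separated molecules at ωB97M-V/def2-TZVP//B3LYP-D3(BJ)/def2-SVP in the gas phase.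

What does the standard state change? With the harmonic treatment kept, going from electronic energy to free energy (harmonic, 1 M) at B3LYP-D3(BJ)/def2-SVP in the gas phase raises the barrier, counted from the separated molecules, by 13.9 kcal/mol, giving a 34.5 kcal/mol barrier in free energy (harmonic, 1 M) above the separated molecules at ωB97M-V/def2-TZVP//B3LYP-D3(BJ)/def2-SVP in the gas phase. With both changes made I get a 34.9 kcal/mol barrier in free energy (low modes after Grimme, 1 M) above the separated molecules at ωB97M-V/def2-TZVP//B3LYP-D3(BJ)/def2-SVP in the gas phase.

Same saddle point throughout. The plain harmonic entry comes out as a 36.4 kcal/mol barrier in free energy (harmonic, 1 atm) above the separated molecules at ωB97M-V/def2-TZVP//B3LYP-D3(BJ)/def2-SVP in the gas phase.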